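In `C1CC1[N+:7](=[CH2:6])[O-:3].COC[C:1]#[CH:4]>>COC[C:1]1=[CH:4][O:3][N:7](C2CC2)[CH2:6]1` two bonds have to be made, C6-C1 and O3-C4; C6-N7 drops to a single bond, and C1-C4 drops from a triple to a double bond. The step drawn here, read from left to right, is a 1,3-dipolar cycloaddition of a nitrone to an alkyne. The nitrone `[CH2:6]=[N+:7]([O-:3])C1CC1` offers a three-atom unit of C6, N7 and O3. C6 is a methylene end with two hydrogens, doubly bonded to N7. N7 carries the formal positive charge, and O3, bonded to N7 alone, carries the formal negative charge. The third substituent on N7 is a cyclopropyl group, a three-membered carbon ring attached through one of its ring carbons, and none of its bonds stands among those that change. The alkyne `[CH:4]#[C:1]COC` offers the two carbons C1 and C4. C4 is the terminal carbon and bears one hydrogen. C1 is the internal carbon and bears a methoxymethyl group, a methylene linked through an ether oxygen to a methyl group. The two ends of the alkyne differ, and the drawn pairing is specific: the methylene end C6 joins the substituted carbon C1, and the oxygen O3 joins the hydrogen-bearing carbon C4. New in the product `COC[C:1]1=[CH:4][O:3][N:7](C2CC2)[CH2:6]1` is a five-membered ring of O3, N7, C6, C1 and C4 with one double bond in it, and the formal charges of the nitrone are gone. In this ring O3 now bears C4 as its second neighbour, and C6 bears C1 beside its two hydrogens.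
Counted from the separated molecules: electronic energies, gas phase, geometries from B3LYP-D3(BJ)/def2-SVP throughout. At B3LYP-D3(BJ)/def2-SVP this step's barrier is 8.7 kcal/mol, at B3LYP-D3(BJ)/def2-TZVP 12.9 kcal/mol: a move by +4.2 kcal/mol. Eight of ten of the 194 steps of its class computed alike show a move between +3.8 kcal/mol and +5.4 kcal/mol, with a median of +4.6 kcal/mol: this step lies inside that span. A next step of this class computed alike: its barrier at B3LYP-D3(BJ)/def2-SVP plus the class's median, give or take 0.8 kcal/mol, is what to expect at B3LYP-D3(BJ)/def2-TZVP: it held in eight of ten or more of these steps. Tried on this step: 13.3 kcal/mol expected, 12.9 kcal/mol found at B3LYP-D3(BJ)/def2-TZVP: off by 0.4 kcal/mol, inside the allowance.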